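Start with what you can read off the drawing, the groups on and next to the reacting atoms: `CC[C:9]#[N+:1][N-:2]C.CC[C:3](C)=[CH2:8]>>CC[C:9]1=[N:1][N:2](C)[C@:3](C)(CC)[CH2:8]1`. As drawn, from left to right, this step is a 1,3-dipolar cycloaddition of a nitrile imine to an alkene. Which molecule is which? The nitrile imine is `CC[C:9]#[N+:1][N-:2]C`, a chain of three atoms, C9, N1 and N2, with a formal positive charge on N1 and a formal negative charge on N2. An ethyl group sits on C9 and a methyl group on N2. The alkene is `[CH2:8]=[C:3](C)CC`. What sits at its two ends? C3 carries a methyl group and an ethyl group, and C8 is a methylene end with two hydrogens. Which bonds form? Two: C9-C8 joins the methylene end to the carbon with the ethyl group, and N2-C3 joins the nitrogen with the methyl group to the carbon with two alkyl groups. C8-C3 drops to a single bond. What of C9-N1? It is drawn triple in the nitrile imine and double in the product, `CC[C:9]1=[N:1][N:2](C)[C@:3](C)(CC)[CH2:8]1`. That product is a ring of five atoms, C9, N1, N2, C3 and C8, and it carries no formal charges. No structure was relaxed in a solvent model: each such model acts on the gas-phase geometries as they are; the barriers told here are electronic energies, all at B3LYP-D3(BJ)/def2-SVP; each barrier stands above the separated molecules. The barrier of this step is 3.0 kcal/mol in the gas phase, 4.2 kcal/mol in a conductor-like polarizable continuum model of toluene: a change of +1.2 kcal/mol. With 217 steps of this class counted, the barrier shifts by a median of +1.2 kcal/mol, in eight of ten steps by +0.8 kcal/mol to +1.7 kcal/mol; this step is one of the counted; it lies within that span. If a further step of this class is in question, the barrier in the gas phase plus 1.2 kcal/mol serves as the estimate of the one in the conductor-like model of toluene, in most cases within 0.5 kcal/mol (so far does the span reach from its median); the margin speaks of the shift alone and leaves open whether the continuum model is right. For the step at hand, 3.0 kcal/mol plus 1.2 kcal/mol gives 4.2 kcal/mol, the very value computed in the conductor-like model of toluene, to the tenth; without the 1.2 kcal/mol of the rule the gap is 1.2 kcal/mol.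

How often such an estimate holds was counted on some computed cases of the class; for further cases it may hold less often.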